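A methyl group on each of the two reacting carbons and one aryl ring on the imine nitrogen: that is what I see in `C[CH:5]=[N+:1]=[N-:7].C/[CH:9]=[N:6]/c1ccc(Cl)cc1>>C[C@@H:5]1[N:1]=[N:7][N:6](c2ccc(Cl)cc2)[C@@H:9]1C`. The step drawn here, read from left to right, is a 1,3-dipolar cycloaddition of a diazo compound to an imine.

On the diazo side, C5 carries the methyl group and one hydrogen, and it is double-bonded to N1, which holds the formal positive charge. N1 is double-bonded to the end nitrogen, N7, which holds the formal negative charge and bears no substituent. On the imine side, C9 also carries a methyl group and one hydrogen, and its double bond runs to N6. The one substituent on N6 is a benzene ring with chlorine para to the nitrogen. The imine double bond is drawn with the methyl group and the aryl ring trans across it.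

Two bonds form. C5-C9 forms as a new carbon-carbon bond, and N7-N6 forms as a new nitrogen-nitrogen bond. C5-N1 drops to a single bond. C9-N6 drops to a single bond as well. N1-N7 is drawn double on both sides of the arrow, and the two formal charges of the diazo group are absent from the product as drawn.

What is new in the product is a five-membered ring of two carbons and three nitrogens in a row. C5 and C9 are now neighbouring ring carbons, each bearing its methyl group and its hydrogen, and each drawn as a stereocentre. N6 keeps its aryl ring and now has three single bonds.

Both barriers are electronic energies in the gas phase, counted from the separated molecules, on geometries from B3LYP-D3(BJ)/def2-SVP. From M06-2X/def2-TZVP to ωB97M-V/def2-TZVP this step's barrier goes from 16.5 kcal/mol to 15.4 kcal/mol: by -1.1 kcal/mol. Eight of ten of the 54 steps of its class computed alike show a move between -2.4 kcal/mol and -0.9 kcal/mol, with a median of -1.8 kcal/mol: this step lies inside that span. The barrier at M06-2X/def2-TZVP with the class's median added came within 0.9 kcal/mol of the barrier at ωB97M-V/def2-TZVP in eight of ten or more of these steps: allow for as much on a next step of the class. For this step the sum is 14.7 kcal/mol and the barrier at ωB97M-V/def2-TZVP 15.4 kcal/mol: 0.7 kcal/mol apart, within the allowance; with nothing added the two barriers lie 1.1 kcal/mol apart; this step is one of the 54 steps counted.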